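Start with the groups you can read off this reaction as drawn: `N#C[C:3]1=[C:5](C#N)[C@@H:4]2[CH2:2][CH2:1][C@H:11]1[CH:8]=[C:10]2c1c(F)c(F)c(F)c(F)c1F>>N#C[c:3]1[c:5](C#N)[cH:4][c:10](-c2c(F)c(F)c(F)c(F)c2F)[cH:8][cH:11]1.[CH2:2]=[CH2:1]`. As drawn, from left to right, this step is a retro-Diels-Alder loss of an alkene from a bicyclooctadiene to an arene.

What sits on the reacting atoms of the reactant? C3 and C5 are joined by a double bond, and each of them bears a cyano group. C8 and C10 are joined by a second double bond; C10 bears a pentafluorophenyl group and C8 bears one hydrogen. C4 and C11 are the two bridgeheads, each with one hydrogen. Three bridges run between them: C5 and C3 in one, C10 and C8 in another, and the two methylene carbons C2 and C1 in the third. C4 is therefore bonded to C5, C10 and C2, and C11 is bonded to C3, C8 and C1. Look at the neighbours of C4 for a moment: C5 carries a cyano group and C10 carries the fluorinated ring. C11 has C3 with its cyano group on one side and C8 with its hydrogen on the other.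

Which bonds have to go? Two bonds break: C4-C2 and C11-C1. C1-C2 rises to a double bond, and those two carbons are released as ethene, `C=C`. And what becomes of the six carbons C3, C5, C4, C10, C8 and C11? They make up one ring in the reactant, with two double bonds and four single bonds. The single bonds C4-C5, C4-C10, C3-C11 and C11-C8 gain double-bond character, while the double bonds C5-C3 and C8-C10 become ring bonds of the arene. What is new in `N#C[c:3]1[cH:11][cH:8][c:10](-c2c(F)c(F)c(F)c(F)c2F)[cH:4][c:5]1C#N` is that arene ring, with C4 and C11 each bearing one hydrogen and no bridge.

B3LYP-D3(BJ)/def2-SVP, gas phase, for energies, geometries and harmonic frequencies alike; in this class one molecule passes through the saddle point, and both barriers count from the reactant at its lowest located minimum. Zero-point energy is what a molecule's vibrations keep at absolute zero; a barrier takes in its change from starting point to saddle point. This reaction's barrier: 31.4 kcal/mol in electronic energy, 28.4 kcal/mol with zero-point energy; the correction is -3.0 kcal/mol. In the 113 reactions counted for this class the median correction is -2.7 kcal/mol, four in five from -3.0 kcal/mol to -2.5 kcal/mol. For a further reaction of the class: its electronic barrier less 2.7 kcal/mol, margin 0.3 kcal/mol: enough in at least four of five counted reactions. Here: 28.7 kcal/mol with the median correction, 28.4 kcal/mol by the calculation: 0.3 kcal/mol apart, inside the margin.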